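Read the groups at the reacting atoms off the drawing: `[CH:5]#[N+:8][S-:1].C[C:9](C)=[CH:6]c1cccnc1>>C[C:9]1(C)[CH:5]=[N:8][S:1][C@@H:6]1c1cccnc1`. The step drawn here, read from left to right, is a 1,3-dipolar cycloaddition of a nitrile sulfide to an alkene. The nitrile sulfide, `[CH:5]#[N+:8][S-:1]`, is a chain of three heavy atoms: C5 carries a lone hydrogen and is triple-bonded to N8, which bears the formal positive charge and is bonded to S1, which bears the formal negative charge. The alkene, `C[C:9](C)=[CH:6]c1cccnc1`, has a double bond between C9 and C6. C9 carries two methyl groups. C6 carries one hydrogen and a pyridine ring, attached at a ring carbon with one further ring carbon between it and the ring nitrogen. Two bonds form: C5-C9 joins the hydrogen-bearing end of the nitrile sulfide to the dimethyl carbon, and S1-C6 joins sulfur to the carbon that holds the pyridine ring. C5-N8 drops to a double bond and C9-C6 drops to a single bond. The product, `C[C:9]1(C)[CH:5]=[N:8][S:1][C@@H:6]1c1cccnc1`, is a five-membered ring of C9, C5, N8, S1 and C6 with no formal charges, and C6 is drawn as a stereocentre of one configuration. A solvent model enters by single points alone, on the geometries optimised in the gas phase; the barriers told here are electronic energies, all at B3LYP-D3(BJ)/def2-SVP; a barrier is counted from the separated molecules. For this step the calculation gives a barrier of 6.2 kcal/mol in the gas phase and of 8.4 kcal/mol in a conductor-like polarizable continuum model of acetonitrile: a change of +2.2 kcal/mol. Across the 570 steps counted in this class, the same change of medium shifts the barrier by +2.6 kcal/mol in the median, and by +1.7 kcal/mol to +4.4 kcal/mol in eight of ten; this step is one of the counted; it lies within that span. If a further step of this class is in question, to get the barrier in the conductor-like model of acetonitrile, add 2.6 kcal/mol to the one in the gas phase; the margin that goes with the estimate is 1.8 kcal/mol (so far does the span reach from its median); the margin takes up the spread of the shift: how near a continuum model comes to a real solvent is another matter; with 1.8 kcal/mol of margin on 2.6 kcal/mol, eight cases of ten share the sign of the shift, while its size runs from +1.7 kcal/mol to +4.4 kcal/mol. This step's barrier by the rule is 6.2 kcal/mol plus 2.6 kcal/mol, which is 8.8 kcal/mol; computed in the conductor-like model of acetonitrile, the barrier is 8.4 kcal/mol; the gap, 0.4 kcal/mol, lies inside the margin; with nothing added the gap would be 2.2 kcal/mol.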